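On seeing `CC(C)C[C@H:4]([CH3:3])[N+:1](C)(C)[O-:5]>>CC(C)C[CH:4]=[CH2:3].C[N:1](C)[OH:5]`, the forecaster thought that the anionic oxygen O5 would reach over to the hydrogen H3 on the methyl carbon C3.

The step drawn here, read from left to right, is a Cope elimination.

What can be read off the drawing alone? The nitrogen N1 carries two methyl groups and the formal positive charge, and the oxygen O5 on it carries the formal negative charge. C4 bears N1, the methyl carbon C3 and an isobutyl chain. H3-O5 forms, H3-C3 and C4-N1 break, and C3-C4 rises to a double bond. The products are a terminal alkene and a hydroxylamine with both methyl groups still on N1.

How was the step expected to run? The forecaster pictured one cyclic, concerted movement with no intermediate. H3 should pass to O5 while the bond between C4 and N1 would loosen. The forecaster reasoned that the barrier would depend on how well the atoms of the ring could align. It also reasoned that the strain and the reorganization of charge demanded by the ring would count.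

What would the groups do to that barrier? The forecaster judged that the isobutyl chain on C4 would help the carbon-nitrogen bond to break. It argued that a hydrogen taken from a methyl group would lead to the less substituted alkene, and it thought that this would make the path slightly less favorable. The methyl hydrogens should be plentiful and easy to reach. The two methyl groups on N1 should matter little either way.

How would the bonds stand at the top of the climb? The forecaster expected O5 to act as a strong internal base. It reasoned that the transfer of H3 and the cleavage of the carbon-nitrogen bond would run in concert. The hydrogen should sit roughly midway between C3 and O5, and the bond between C4 and N1 should be clearly stretched. The forecaster concluded that bond breaking and bond forming should be about equally advanced, which would make the transition state central. From these considerations it settled on a figure for the barrier and on a distance for each of the two bonds.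

Now the calculated geometry, beginning with the hydrogen. The path opens with H3-C3 at 1.10 Å at the reactant end of the path, and next comes H3-C3 at 1.33 Å at the transition state. On the oxygen side of the hydrogen the optimised structure has H3-O5 at 1.28 Å. The forecast of 1.27 Å for H3-O5 came out 0.01 Å too short, which counts as a hit.

What of the bond to nitrogen? The cleaving bond runs from C4-N1 at 1.55 Å at the reactant end of the path to C4-N1 at 2.13 Å at the transition state. The forecast of 2.05 Å for C4-N1 came out 0.08 Å too short, which counts as a hit.

How far has each bond come in electronic terms? Here by bond order is meant the Wiberg bond order in the IAO basis, by charge the IAO charge, at B3LYP-D3(BJ)/def2-SVP. The saddle point carries an H3-O5 bond order of 0.40 at the transition state and an H3-C3 bond order of 0.49. Beside these stand a C4-N1 bond order of 0.38 and a C3-C4 bond order of 1.35. H3-O5 has covered 47% of the way to its product bond order. H3-C3 has covered 49% of the way to its product bond order. C4-N1 has covered 57% of the way to its product bond order. On average the three forming and breaking bonds stand at 51% of their change in bond order. The blind forecast that the transition state would be central holds: the saddle point is central.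

And the charges on the oxygen and the nitrogen? The calculation sets -0.71 e on O5 at the reactant end of the path beside -0.50 e on O5 at the transition state. For the nitrogen it sets 0.28 e on N1 at the reactant end of the path beside 0.10 e on N1 at the transition state.

That leaves the energies. Energies are given in electronic energy at ωB97M-V/def2-TZVP//B3LYP-D3(BJ)/def2-SVP in the gas phase, unless something else is named, and a barrier is counted from the minimum at the reactant end of the path. For the step as a whole the calculation gives a reaction energy in electronic energy between the minima at the two ends of the path at ωB97M-V/def2-TZVP//B3LYP-D3(BJ)/def2-SVP in the gas phase that comes to 2.0 kcal/mol. The climb comes out as a 26.7 kcal/mol barrier in electronic energy above the minimum at the reactant end of the path at ωB97M-V/def2-TZVP//B3LYP-D3(BJ)/def2-SVP in the gas phase. The blind forecast of 28.0 kcal/mol for the barrier in electronic energy above the minimum at the reactant end of the path at ωB97M-V/def2-TZVP//B3LYP-D3(BJ)/def2-SVP in the gas phase came out 1.3 kcal/mol too high, which counts as a hit.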